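I start with what is drawn. The 4-pyridyl reaction is written as `[CH2:6]=[O+:4][O-:2].c1cc([CH:3]=[CH2:5])ccn1>>c1cc([C@H:3]2[O:2][O:4][CH2:6][CH2:5]2)ccn1`. The partner `C=[O+][O-]` stays the same throughout. The alkene is what varies: `C=Cc1ccncc1` in one member, `C=CC(=O)OC(C)(C)C` in the other.

Now I read the atoms. C5 is the methylene end and carries only hydrogens. C3 is the other alkene carbon and carries the group that varies. In the 4-pyridyl member, C3 is bonded to the ring carbon opposite the ring nitrogen. In the tert-butoxycarbonyl member, C3 is bonded to the carbonyl carbon of the ester, and the single-bonded ester oxygen carries the tert-butyl group.

What must change? C6-C5 forms. O2-C3 forms. C6-O4 drops to a single bond, and C5-C3 drops to a single bond. The drawn product has a five-membered ring. I fix one point here: the change sits directly on a reacting atom, C3.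

Next comes the forecast from the structures alone. The forecaster expected the pyridine ring to delocalize any charge or spin building on C3. It also reasoned that the ring would lower the alkene's empty orbital. That orbital should engage the high-lying occupied orbital of the dipole. The forecaster judged the orientation of the ester member to be mismatched. The dipole's oxygen O2 would go to C3 and not to the terminal carbon that the ester should activate. The forecaster expected the ester to support C3 only weakly. The forecaster concluded that the 4-pyridyl member would have the lower barrier and guessed the gap between them.

Barriers are counted from the separated molecules; unless something else is named they are given in electronic energy, in the gas phase, at ωB97M-V/def2-TZVP//B3LYP-D3(BJ)/def2-SVP. The blind forecast that the 4-pyridyl member would have the lower barrier does not hold: the barrier in electronic energy above the separated molecules at ωB97M-V/def2-TZVP//B3LYP-D3(BJ)/def2-SVP in the gas phase for the tert-butoxycarbonyl member, -7.2 kcal/mol, is lower than that for the 4-pyridyl member, -4.5 kcal/mol. As for the size of the difference, the blind forecast of 2.0 kcal/mol for the gap by which the 4-pyridyl member would lie below the other, both barriers taken in electronic energy above the separated molecules at ωB97M-V/def2-TZVP//B3LYP-D3(BJ)/def2-SVP in the gas phase, came out 4.7 kcal/mol too large.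

I want the step from one member to the other in a single line. The barrier in electronic energy above the separated molecules at ωB97M-V/def2-TZVP//B3LYP-D3(BJ)/def2-SVP in the gas phase of the 4-pyridyl member lies 2.7 kcal/mol above that of the tert-butoxycarbonyl member.

Now I turn to the two transition states. In the calculation, the shape is exo for the 4-pyridyl member, and exo and s-cis for the tert-butoxycarbonyl member. Bond orders are Wiberg bond orders in the IAO basis, at B3LYP-D3(BJ)/def2-SVP. I ask about C6-C5 and then O2-C3, the two forming bonds, and how evenly they change. The two members are about the same in the mean share of their change in bond order that the two forming bonds have made, the share of its change in bond order that C6-C5 has made, the share of its change in bond order that O2-C3 has made and the synchronicity, all at the transition state. Placed along the path, the transition state is early in both members.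

Where does the step end? The reaction energy in electronic energy between the separate, relaxed molecules of the two sides at ωB97M-V/def2-TZVP//B3LYP-D3(BJ)/def2-SVP in the gas phase for the tert-butoxycarbonyl member, -69.1 kcal/mol, is higher than that for the 4-pyridyl member, -70.4 kcal/mol.

I return once to the two barriers, now at the level of the geometry. The barrier in electronic energy above the separated molecules at B3LYP-D3(BJ)/def2-SVP in the gas phase for the tert-butoxycarbonyl member, -10.8 kcal/mol, is lower than that for the 4-pyridyl member, -7.3 kcal/mol.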